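Question: for the exo addition of `[O:5]=[CH:4]C(F)(F)F` to `C[C:7]1=[CH:8]C[CH:2]=[CH:9]1`, how high is the barrier, and what does each level of theory make of the same saddle point?

At the saddle point the reacting atoms form a ring of six: C2, C9, C7 and C8 of the diene `C[C:7]1=[CH:8]C[CH:2]=[CH:9]1`, and C4 and O5 of the aldehyde `FC(F)(F)[CH:4]=[O:5]`. Two bonds form. C2-C4 is a new bond between carbons, and C8-O5 is a new bond between carbon and oxygen. Inside the diene, C2-C9 drops to a single bond and C7-C8 drops to a single bond, while C9-C7 rises to a double bond. In the aldehyde, C4-O5 drops to a single bond. The methyl group stands on C7 and the trifluoromethyl group on C4. The product is the bicyclic ether `C[C:7]1=[CH:9][C@H:2]2C[C@@H:8]1[O:5][C@@H:4]2C(F)(F)F`, in which O5 and C4 bridge C8 and C2.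

The drawn structures say which bonds change; they give no energy. How high does the saddle point lie, and what is the reaction energy? For the convention, the level is B3LYP-D3(BJ)/def2-SVP in the gas phase and the energies are given in electronic energy, unless something else is named; a barrier is counted from the separated molecules. The optimised structures yield a 7.4 kcal/mol barrier in electronic energy above the separated molecules at B3LYP-D3(BJ)/def2-SVP in the gas phase. Across the step the same optimisation has a reaction energy of -20.5 kcal/mol in electronic energy between the separate, relaxed molecules of the two sides at B3LYP-D3(BJ)/def2-SVP in the gas phase.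

What do the other levels give as single points on these geometries? Taking the levels with the geometry's basis set at the start, the energies come out as a 10.3 kcal/mol barrier in electronic energy above the separated molecules at ωB97X-D/def2-SVP//B3LYP-D3(BJ)/def2-SVP in the gas phase; set against B3LYP-D3(BJ)/def2-SVP, ωB97X-D/def2-SVP//B3LYP-D3(BJ)/def2-SVP raises the barrier, counted from the separated molecules, by 2.9 kcal/mol, both in electronic energy in the gas phase. Next stands a 10.9 kcal/mol barrier in electronic energy above the separated molecules at M06-2X/6-311+G(d,p)//B3LYP-D3(BJ)/def2-SVP in the gas phase, and set against B3LYP-D3(BJ)/def2-SVP, M06-2X/6-311+G(d,p)//B3LYP-D3(BJ)/def2-SVP raises the barrier, counted from the separated molecules, by 3.5 kcal/mol, both in electronic energy in the gas phase. Its companion level has a 13.0 kcal/mol barrier in electronic energy above the separated molecules at M06-2X/def2-TZVP//B3LYP-D3(BJ)/def2-SVP in the gas phase, and set against B3LYP-D3(BJ)/def2-SVP, M06-2X/def2-TZVP//B3LYP-D3(BJ)/def2-SVP raises the barrier, counted from the separated molecules, by 5.6 kcal/mol, both in electronic energy in the gas phase. The remaining level returns a 12.4 kcal/mol barrier in electronic energy above the separated molecules at ωB97M-V/def2-TZVP//B3LYP-D3(BJ)/def2-SVP in the gas phase, and set against B3LYP-D3(BJ)/def2-SVP, ωB97M-V/def2-TZVP//B3LYP-D3(BJ)/def2-SVP raises the barrier, counted from the separated molecules, by 5.0 kcal/mol, both in electronic energy in the gas phase.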